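`CC(C)[C:3]#[CH:5].Cl[B:1](Cl)[Cl:2]`

Notes to self on this one. In the alkyne, C5 carries a hydrogen and C3 carries an isopropyl group; in the other partner, B1 carries three chlorines, one of them labelled Cl2. The step as drawn: `CC(C)[C:3]#[CH:5].Cl[B:1](Cl)[Cl:2]>>CC(C)/[C:3](=[CH:5]/[B:1](Cl)Cl)[Cl:2]`. The step drawn here, read from left to right, is a haloboration of an alkyne, boron and the halogen adding to one side over four centres. The left side has two molecules, the terminal alkyne `[CH:5]#[C:3]C(C)C` and boron trichloride `Cl[B:1](Cl)[Cl:2]`. The right side has one molecule, the chlorinated alkenyl dichloroborane `CC(C)/[C:3]([Cl:2])=[CH:5]/[B:1](Cl)Cl`. New on the product side are C5-B1, which joins boron to the terminal carbon, and C3-Cl2, which joins the chlorine to the internal carbon. Gone is B1-Cl2: Cl2 passes from B1 to C3, and B1 keeps two chlorines. C5-C3 is drawn triple on the left and double on the right. Across that double bond, B1 and Cl2 are drawn on the same side, opposite the isopropyl group. Reaction energies are differences between the separate, relaxed molecules of the two sides; the energies are electronic, in the gas phase; one set of geometries, optimised at B3LYP-D3(BJ)/def2-SVP, serves both levels. This step's reaction energy is -24.3 kcal/mol at B3LYP-D3(BJ)/def2-SVP and -21.0 kcal/mol at B3LYP-D3(BJ)/def2-TZVP: a shift of +3.3 kcal/mol. Within the class, over 62 counted steps, the same change of level shifts the reaction energy by +3.1 kcal/mol in the median, by +2.4 kcal/mol to +4.0 kcal/mol in eight of ten; this step, one of those counted, lies inside that span. For a further step of this class, the reaction energy at B3LYP-D3(BJ)/def2-TZVP is estimated as the one at B3LYP-D3(BJ)/def2-SVP plus 3.1 kcal/mol, give or take 0.9 kcal/mol (how far that span reaches from its median); that margin is on the change of level alone. On this step: -24.3 kcal/mol plus 3.1 kcal/mol gives -21.2 kcal/mol; the calculation at B3LYP-D3(BJ)/def2-TZVP has -21.0 kcal/mol; the difference, 0.2 kcal/mol, is inside the margin.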